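`CSc1nc(N)c(C)c([C:6](CCc2ccccc2)=[O:5])n1.[FeH2:4]<-1<-2(<-[C-]#[O+])<-[P:7](C)(CC[NH:8]1CC[P:1]2(C)C)C`

A: Fe4 carries the hydrides H4a and H4b, and the partner is a ketone on a six-membered pyrimidine ring, with a phenylethyl chain on C6: `CSc1nc(N)c(C)c([C:6](CCc2ccccc2)=[O:5])n1.[FeH2:4]<-1<-2(<-[C-]#[O+])<-[P:7](C)(CC[NH:8]1CC[P:1]2(C)C)C>>CSc1nc(N)c(C)c([C@@H:6](CCc2ccccc2)[O-:5])n1.[FeH+:4]<-1<-2(<-[C-]#[O+])<-[NH:8](CC[P:7]2(C)C)CC[P:1]1(C)C`. The ligands of Fe4 at the start include carbon monoxide and an amine pincer with two dimethylphosphino arms.

B: The source of both energies and geometries is the neural network potential OrbMol v2. In that pincer, chains of two carbons join N8 to P1 and to P7, and H8 sits on N8. What happens here is the shift of a hydride from a pincer complex of iron to a carbonyl group, as far as the ion pair.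

A: By the drawing, C6-H4a forms while Fe4-H4a breaks, and at the start the two drawn molecules lie together as a single complex. The ring of the ketone also bears a methylthio, an amino and a methyl group.

B: This is one step of the cycle, from a complex treated as formed. The complex was taken as a singlet throughout.

A: And the forecast?

B: The forecaster had the structures, the type of step, the method and a remark on the start, but no number. The forecaster reasoned that H4a sat opposite the hydride H4b, which weakened the Fe4-H4a bond and left H4a rich in electrons. It judged that the small, donating phosphine arms added density and that the single carbon monoxide did not cancel that push. It reasoned that C6 was strongly electrophilic, as the ketone hung on an electron-poor diazine ring. H8 on N8 was well placed to hold O5, steadying the saddle point and sparing any proton transfer. From this it pictured a low barrier and an early saddle point. It judged charge separation costly, yet it expected the ions to stay in contact and the new carbon-hydrogen bond to pay for much of it, giving a mildly downhill step.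

A: And the transition state?

B: C6-H4a is 1.70 Å at the transition state, and at the saddle point Fe4-H4a reads 1.62 Å.

A: On C6-H4a at the saddle the forecaster named 1.72 Å, which is 0.02 Å too long, and the guess for Fe4-H4a at the saddle point, 1.63 Å, proved 0.01 Å too long.

B: At the transition state O5···H8 is 1.90 Å, and N8-H8 is 1.03 Å at the saddle point. O5-C6 is 1.25 Å at the saddle point.

A: And around the metal?

B: Fe4-N8 is 2.07 Å at the saddle, and Fe4-P7 is 2.19 Å in the transition structure. Fe4-P1 stands at 2.18 Å at the saddle, and Fe4-H4b is 1.56 Å in the transition structure.

A: What holds alkoxide and cation together in the second minimum?

B: The step ends at an ion pair, in which O5 is held by H8 on N8, and at the end H4a still bridges to Fe4, though the drawing shows no bond. Bond lengths at the start and the end are left out, as too few were checked.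

A: Now the energies.

B: OrbMol v2 was fitted to ωB97M-V/def2-TZVPD; a small network taught at that level on similar steps corrected its electronic energies.

A: The barrier?

B: Energies are gas-phase electronic energy, measured from the starting minimum. The profile holds a saddle point 2.0 kcal/mol above the start. The start is one located arrangement of the partners, in one conformer, which need not be the lowest.

A: On the barrier the forecaster gave 8.0 kcal/mol, which is 6.0 kcal/mol too high.

B: The second minimum sits 5.5 kcal/mol below the first. The ledger also lists 7.5 kcal/mol for the reverse step.

A: The guess for end minus start, -4.0 kcal/mol, turned out 1.5 kcal/mol too high.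

B: One barrier of the step, forward or back, is near the error of the method, and zero-point energy is left out of the electronic energies, and a hydrogen moves in this step.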